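Here is the drawing: `c12cc(Cl)ccc2scc1C[C:3]([N:8]1[CH2:1][C@H:4]([c:9]2ccccc2)[CH2:7][CH2:6][C@H:5]1[CH2:2]N1CCCC1)=[O:10]`. Both geometries and energies rest on a neural network potential, OrbMol v2. Start at the chlorine and walk inward. The chlorine sits on the benzene half of a benzothiophene. The sulfur ring of that bicycle carries a methylene on the carbon next to the ring fusion, and this methylene leads to C3, the carbonyl carbon, with O10 as its oxygen. C3 is bonded to N8, and with that bond we have an amide whose nitrogen belongs to a piperidine ring.

Now go round the ring: N8-C1, C1-C4, C4-C7, C7-C6, C6-C5, and C5-N8 closes it. C4 holds the phenyl ring through C9. C5 holds C2, a methylene whose other bond goes to the nitrogen of a pyrrolidine ring. C4 and C5 are the stereocentres, drawn with fixed configuration, and they sit on opposite sides of the ring, with C1 and N8 between them one way round and C7 and C6 the other. The moving part is the ring itself, all of C1-C4-C7-C6-C5-N8, with the amide and the other side groups riding along on it.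

The step is a piperidine ring moving out of its chair. The drawing leaves plenty open. Which chair is the start, and where do C9 and C2 point in it? The chair is the one in which C9 on C4 is equatorial and C2 on C5 is equatorial. What shape does the ring reach on the far side of the barrier? The two minima are a chair and a boat-like form. The potential was built to copy ωB97M-V/def2-TZVPD. How deep does the ring pucker along the way? The ring's puckering amplitude goes from 0.60 Å in the chair to 0.60 Å at the saddle and to 0.75 Å in the boat-like form. Does N8 change its geometry as the ring folds? The angle sum at N8 goes from about 350° in the chair to 350° at the saddle and to about 350° in the boat-like form. Does the amide stay lined up with the ring at N8? The twist about C3-N8 (zero when flat) is about 25° in the transition state.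

What does all this cost, and does free energy change the story? Values are gas-phase electronic energy, counted from the starting form, unless noted. The step costs a barrier of 8.6 kcal/mol in electronic energy. A single starting conformer lies behind the barrier. The thermal correction gives 8.6 kcal/mol as the free energy of activation at 298 K (low modes after Grimme). The boat-like form sits behind a return barrier of 2.6 kcal/mol in electronic energy. Where does the end of the step lie? Counted from the start, the final form is 6.0 kcal/mol higher in electronic energy. In free energy at 298 K the end lies at 6.2 kcal/mol against the start. The step ends before the other chair, which was left out.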